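In `C=CC[N+:1](=[CH2:6])[O-:2].N#C[C:5](C#N)=[CH2:8]>>C=CC[N:1]1[CH2:6][CH2:8][C:5](C#N)(C#N)[O:2]1` the bonds that have to be made are C6-C8 and O2-C5. The step drawn here, read from left to right, is a 1,3-dipolar cycloaddition of a nitrone to an alkene.

The nitrone `C=CC[N+:1](=[CH2:6])[O-:2]` carries its reacting atoms in a chain of three: C6, N1 and O2. C6 is a methylene end, joined to N1 by a double bond. N1 bears the formal positive charge and also the allyl group, attached through that group's saturated carbon. O2 is bonded to N1 alone and bears the formal negative charge. The alkene `[CH2:8]=[C:5](C#N)C#N` offers two carbons: C8 is a bare methylene end and C5 carries two cyano groups, so the two ends of its double bond are distinct as drawn.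

The drawing joins the methylene end C6 to the methylene end C8, and it joins O2 to C5, the carbon with the cyano groups. C6-N1 drops to a single bond, and C8-C5 drops to a single bond. N1-O2 is drawn as a single bond on both sides of the arrow. No bond is drawn as broken: every pair of atoms joined in the reactants remains joined in the product. The allyl group has no part in the drawn bond changes, and its carbon-carbon double bond stands unchanged.

New in the product `C=CC[N:1]1[CH2:6][CH2:8][C:5](C#N)(C#N)[O:2]1` is a saturated ring of five atoms, closed by the new bonds C6-C8 and O2-C5. C5 now bears O2 and both cyano groups, C6 and C8 are methylene members of the ring, and N1 is a neutral nitrogen that keeps the allyl group.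

Geometries from B3LYP-D3(BJ)/def2-SVP; on them electronic energies in the gas phase, barriers from the complex of the two partners. Counted from the separated molecules this step's barrier at M06-2X/def2-TZVP is 4.2 kcal/mol: the two first bind to a complex 6.2 kcal/mol below them, and it is from that complex that the climb to the saddle point starts; so the barriers here count from it. The barrier of this step: 10.4 kcal/mol at M06-2X/def2-TZVP; 10.1 kcal/mol at ωB97M-V/def2-TZVP; the move, -0.3 kcal/mol. Of its class 386 steps are computed alike: for them that move has a median of -0.7 kcal/mol, and eight of ten lie between -1.1 kcal/mol and -0.1 kcal/mol: this step lies inside that span. In eight of ten or more of these steps the class's median, added to the barrier at M06-2X/def2-TZVP, gave the barrier at ωB97M-V/def2-TZVP to within 0.6 kcal/mol: on a next step of the class computed alike allow for that much. For this step the sum is 9.7 kcal/mol and the barrier at ωB97M-V/def2-TZVP 10.1 kcal/mol: 0.4 kcal/mol apart, within the allowance; taken as it is, the barrier at M06-2X/def2-TZVP misses that at ωB97M-V/def2-TZVP by 0.3 kcal/mol; this step is one of the 386 steps counted.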